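The starting molecule `C[C:3](C[C:1](C)=[CH2:4])=[C:7]=O` is an open chain: a ketene group carrying a methyl group, joined through one methylene group to an alkene that has a methyl group and a terminal methylene end. The product `C[C:3]12C[C:1]1(C)[CH2:4][C:7]2=O` is a bicyclic ketone in which a cyclobutanone ring shares one bond with a cyclopropane ring. Two bonds form, C3-C1 and C4-C7, and the reacting atoms close a ring of four.

Reactant end of the path, transition state, product end: in that order, the labelled atoms' IAO charges, at B3LYP-D3(BJ)/def2-SVP, in e: C3 -0.19, -0.12, -0.04; C7 0.40, 0.33, 0.38; C4 -0.31, -0.31, -0.31; C1 0.03, 0.14, 0.05. C1 is the inner alkene carbon, which bears a methyl group and the methylene link to the ketene; on the way to the transition state C1 has become more positive by 0.11 e: the largest such shift among the labelled atoms.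

Again reactant end, transition state, product end of the path: the Wiberg orders (IAO basis, at B3LYP-D3(BJ)/def2-SVP) of the bonds that change: C3-C1 0.00, 0.20, 0.85; C4-C7 0.00, 0.52, 0.94; C3-C7 1.69, 1.43, 1.00; C1-C4 1.92, 1.35, 0.98. C4-C7 joins the terminal methylene carbon of the alkene to the carbonyl carbon of the ketene, whereas C3-C1 joins the two methyl-bearing carbons and closes the cyclopropane ring across the methylene link; of the bonds that form or break, C4-C7, which forms, has come furthest at the transition state, 55% of its change in bond order, and C3-C1, which forms, least, 23%. A synchronicity of 1 would mean that the bonds that form or break (C3-C1 and C4-C7) have all gone through the same share of their change in bond order at the transition state; it is 0.58, and the bonds that only change their order are not counted in it. C4-C7 makes up 94% of the stretching of the two forming bonds in the transition state's imaginary mode (422i cm-1): the largest share. At C1 the alkene bond C1-C4 and the new bond C3-C1 meet. Reactant end of the path, transition state, product end: in that order, the sum of the Wiberg orders of the changing bonds that end at one atom: C1 (C3-C1 and C1-C4): 1.92, 1.55, 1.83, the transition state's the lowest of the three. For the ring closure of the ketene onto the alkene the calculation gives a barrier of 25.4 kcal/mol in electronic energy above the minimum at the reactant end of the path at ωB97M-V/def2-TZVP//B3LYP-D3(BJ)/def2-SVP in the gas phase.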